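`Cl[C:5]([CH:3]=[CH2:9])=[CH2:1].O=[N+]([O-])[CH:6]=[CH2:2]`

Six carbon atoms make up the ring of reacting atoms at the saddle point: C9, C3, C5, C1, C6 and C2. What has to be known about each of them can be read from the drawn structures. The diene `[CH2:9]=[CH:3][C:5](=[CH2:1])Cl` carries its chlorine on C5, and its two methylene ends are C9 and C1. The partner `[CH2:2]=[CH:6][N+](=O)[O-]` carries its nitro group on C6, with C2 as its methylene end. In labelled form the step is `Cl[C:5]([CH:3]=[CH2:9])=[CH2:1].O=[N+]([O-])[CH:6]=[CH2:2]>>O=[N+]([O-])[C@@H:6]1[CH2:1][C:5](Cl)=[CH:3][CH2:9][CH2:2]1`.

Which bonds have to change? C9-C2 forms and C1-C6 forms, and a cyclohexene results. C9-C3 drops to a single bond, C5-C1 drops to a single bond, and C2-C6 drops to a single bond. C3-C5 rises to a double bond. The approach in the calculation is endo.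

The structures give no height for the saddle point. A height is a number at some level, and a sceptic asks for the convention before any number is accepted. Here the level is B3LYP-D3(BJ)/def2-SVP in the gas phase and the energies are given in electronic energy, unless something else is named; a barrier is counted from the separated molecules. The saddle point and the minima on both sides were optimised there; each of the other levels is a single point on those geometries.

How far does the barrier depend on the level chosen? Start with the same basis set and ask what the other levels do. In the single points, going from B3LYP-D3(BJ)/def2-SVP to B3LYP/def2-SVP//B3LYP-D3(BJ)/def2-SVP, in electronic energy in the gas phase, raises the barrier, counted from the separated molecules, by 9.3 kcal/mol. With the other hybrid, going from B3LYP-D3(BJ)/def2-SVP to PBE0-D3(BJ)/def2-SVP//B3LYP-D3(BJ)/def2-SVP, in electronic energy in the gas phase, lowers the barrier, counted from the separated molecules, by 1.5 kcal/mol.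

What of the two levels with the triple-zeta basis set? The answer for one of them is that going from B3LYP-D3(BJ)/def2-SVP to B3LYP-D3(BJ)/def2-TZVP//B3LYP-D3(BJ)/def2-SVP, in electronic energy in the gas phase, raises the barrier, counted from the separated molecules, by 3.9 kcal/mol. For the remaining level, going from B3LYP-D3(BJ)/def2-SVP to ωB97M-V/def2-TZVP//B3LYP-D3(BJ)/def2-SVP, in electronic energy in the gas phase, raises the barrier, counted from the separated molecules, by 7.0 kcal/mol.

Shifts need a starting value. The geometry's own level yields a 9.7 kcal/mol barrier in electronic energy above the separated molecules at B3LYP-D3(BJ)/def2-SVP in the gas phase. What do the single points stand at, in the same order? The single point that comes next has a 19.0 kcal/mol barrier in electronic energy above the separated molecules at B3LYP/def2-SVP//B3LYP-D3(BJ)/def2-SVP in the gas phase. Then comes an 8.1 kcal/mol barrier in electronic energy above the separated molecules at PBE0-D3(BJ)/def2-SVP//B3LYP-D3(BJ)/def2-SVP in the gas phase. Next stands a 13.6 kcal/mol barrier in electronic energy above the separated molecules at B3LYP-D3(BJ)/def2-TZVP//B3LYP-D3(BJ)/def2-SVP in the gas phase. The list closes with a 16.6 kcal/mol barrier in electronic energy above the separated molecules at ωB97M-V/def2-TZVP//B3LYP-D3(BJ)/def2-SVP in the gas phase.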